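`CN(C)[C:4]([O:7][C@H:2](Cl)[CH:5]=[CH2:3])=[CH2:8]`

Let us start with what has to be made and what has to be broken. C8-C3 forms, and O7-C2 breaks. Those are the two events that carry the change of skeleton in `CN(C)[C:4]([O:7][C@H:2](Cl)[CH:5]=[CH2:3])=[CH2:8]>>CN(C)[C:4](=[O:7])[CH2:8][CH2:3]/[CH:5]=[CH:2]/Cl`.

Around them the multiple bonds move over. C4-O7 rises to a double bond, and C2-C5 rises to a double bond. C8-C4 drops to a single bond, and C5-C3 drops to a single bond. We write the starting material as `CN(C)[C:4]([O:7][C@H:2](Cl)[CH:5]=[CH2:3])=[CH2:8]`: O7 joins C4, which carries the dimethylamino group and the methylene end C8, to C2, which carries the chlorine and the vinyl group made of C5 and C3. What we end with is `CN(C)[C:4](=[O:7])[CH2:8][CH2:3]/[CH:5]=[CH:2]/Cl`, an amide whose chain closes in a chloroalkene.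

If we follow the atoms round, we go from C8 to C4, to O7, to C2, to C5, to C3 and back to C8. At the saddle point the reacting atoms form a ring of six atoms, and its shape in the optimised structure is a boat.

Now the questions we want on the board. How high is the barrier of this step? What does each of the other levels make of it, when the saddle point and the minima on both sides are kept as they were optimised? And by how much does each of them differ from the geometry's own level?

Here is our convention: the level is B3LYP-D3(BJ)/def2-SVP in the gas phase and the energies are given in electronic energy, unless something else is named; a barrier is counted from the reactant at its lowest located minimum.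

For the climb to the boat saddle point, the barrier in electronic energy above the reactant at its lowest located minimum in the gas phase, always with the saddle point and the minima on both sides as optimised at B3LYP-D3(BJ)/def2-SVP, comes to 23.8 kcal/mol at B3LYP-D3(BJ)/def2-SVP, 27.0 kcal/mol at B3LYP/6-31G(d), 29.5 kcal/mol at M06-2X/6-311+G(d,p), 29.8 kcal/mol at M06-2X/def2-TZVP, 28.8 kcal/mol at ωB97X-D/6-311+G(d,p) and 29.8 kcal/mol at ωB97X-D/def2-SVP.

The other side of the step comes next. At the geometry's own level we write down a reaction energy of -32.0 kcal/mol in electronic energy between the separate, relaxed molecules of the two sides at B3LYP-D3(BJ)/def2-SVP in the gas phase. The single points begin with a reaction energy of -30.4 kcal/mol in electronic energy between the separate, relaxed molecules of the two sides at B3LYP/6-31G(d)//B3LYP-D3(BJ)/def2-SVP in the gas phase. We then have a reaction energy of -30.7 kcal/mol in electronic energy between the separate, relaxed molecules of the two sides at M06-2X/6-311+G(d,p)//B3LYP-D3(BJ)/def2-SVP in the gas phase, and beside it a reaction energy of -30.2 kcal/mol in electronic energy between the separate, relaxed molecules of the two sides at M06-2X/def2-TZVP//B3LYP-D3(BJ)/def2-SVP in the gas phase. The remaining pair of entries is a reaction energy of -34.5 kcal/mol in electronic energy between the separate, relaxed molecules of the two sides at ωB97X-D/6-311+G(d,p)//B3LYP-D3(BJ)/def2-SVP in the gas phase and a reaction energy of -34.7 kcal/mol in electronic energy between the separate, relaxed molecules of the two sides at ωB97X-D/def2-SVP//B3LYP-D3(BJ)/def2-SVP in the gas phase.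

Now the shifts of the barrier, in the same order of levels. Going from B3LYP-D3(BJ)/def2-SVP to B3LYP/6-31G(d)//B3LYP-D3(BJ)/def2-SVP, in electronic energy in the gas phase, raises the barrier, counted from the reactant at its lowest located minimum, by 3.2 kcal/mol. Going from B3LYP-D3(BJ)/def2-SVP to M06-2X/6-311+G(d,p)//B3LYP-D3(BJ)/def2-SVP, in electronic energy in the gas phase, raises the barrier, counted from the reactant at its lowest located minimum, by 5.7 kcal/mol. Going from B3LYP-D3(BJ)/def2-SVP to M06-2X/def2-TZVP//B3LYP-D3(BJ)/def2-SVP, in electronic energy in the gas phase, raises the barrier, counted from the reactant at its lowest located minimum, by 5.9 kcal/mol. Going from B3LYP-D3(BJ)/def2-SVP to ωB97X-D/6-311+G(d,p)//B3LYP-D3(BJ)/def2-SVP, in electronic energy in the gas phase, raises the barrier, counted from the reactant at its lowest located minimum, by 4.9 kcal/mol. Going from B3LYP-D3(BJ)/def2-SVP to ωB97X-D/def2-SVP//B3LYP-D3(BJ)/def2-SVP, in electronic energy in the gas phase, raises the barrier, counted from the reactant at its lowest located minimum, by 6.0 kcal/mol.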